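The forecaster had the drawn structures, the bonds that change, the level and the medium, and none of the numbers of the calculation. The reactant is `N[CH:4](O)[NH:9][CH:7](O)O`. C4 carries H4, an amino group and a hydroxyl group; C7 carries H7 and two hydroxyl groups; N9 joins the two carbons. The products are `N/[C:4](O)=[NH+:9]/[C-:7](O)O` and `[H][H]`.

What has to happen? C4-H4 breaks, C7-H7 breaks and H7-H4 forms. In the drawn product C4-N9 rises to a double bond, N9 bears a formal positive charge and C7 a formal negative one. The reacting atoms H4, C4, N9, C7 and H7 make up a ring of five.

How would the hydrogens leave? The forecaster pictured H4 as the hydride-like partner and H7 as the proton-like one. It reasoned that the lone pair on N9 would push toward C4 while C7 would be left with the negative charge.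

How high should the barrier be? The forecaster reasoned that two strong bonds to hydrogen would have to be given up while charges are being separated with no medium to support them. It thought that the groups on C4 and C7 would help only slightly, and it expected a very high barrier.

Where should the saddle point lie? The forecaster argued that a costly step should have a transition state close to the products. It therefore expected C4-H4 to be stretched beyond a normal bond, and it expected H7-H4 to be near the length of free dihydrogen.

Now the calculation, geometry to begin with. At the start it gives C4-H4 measuring 1.12 Å at the reactant end of the path and C7-H7 measuring 1.11 Å. The saddle point shows 0.95 Å for H7-H4 and 1.56 Å for C7-H7 and 2.05 Å for C4-H4 at the transition state, and the calculation ends with H7-H4 measuring 0.77 Å at the product end of the path. As for the course of the path, the path runs in one stage.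

How are the electrons distributed there? For what comes next, the bond orders are of Wiberg's kind, in the IAO basis and the charges are IAO charges, at B3LYP-D3(BJ)/def2-SVP. The calculation gives a charge of -0.23 e on H4 at the transition state and a charge of 0.05 e on H7. For the two bonds to hydrogen, the bond order of C4-H4 at the transition state, 0.18, is smaller than that of C7-H7, 0.36. Between carbon and nitrogen the calculation gives a bond order of 1.27 for C4-N9 at the transition state. Over the whole set, the three forming and breaking bonds have made 68% of their change in bond order on average.

What does the climb cost? For the energies, the level is M06-2X/def2-TZVP//B3LYP-D3(BJ)/def2-SVP in the gas phase and the energies are given in electronic energy, unless something else is named; a barrier is counted from the minimum at the reactant end of the path. The calculation gives a barrier of 82.2 kcal/mol in electronic energy above the minimum at the reactant end of the path at M06-2X/def2-TZVP//B3LYP-D3(BJ)/def2-SVP in the gas phase. Across the path it gives a reaction energy of 66.1 kcal/mol in electronic energy between the minima at the two ends of the path at M06-2X/def2-TZVP//B3LYP-D3(BJ)/def2-SVP in the gas phase.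

Then the verdicts, one at a time. On the barrier: the blind forecast of 92.0 kcal/mol for the barrier in electronic energy above the minimum at the reactant end of the path at M06-2X/def2-TZVP//B3LYP-D3(BJ)/def2-SVP in the gas phase came out 9.8 kcal/mol too high. On the place of the saddle point: the blind forecast that the transition state would be late holds: the saddle point is late. On the new bond between the hydrogens: the blind forecast of 0.95 Å for H7-H4 at the transition state came out exactly right, which counts as a hit. On the bond from C4 to its hydrogen: the forecast of 1.55 Å for C4-H4 came out 0.50 Å too short.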